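On the board we have `O=[C:4]=[CH:7]/[CH:2]=[C:1](/Oc1ccccc1)[CH:5]=[CH2:9]>>O=[C:4]1[CH2:9][CH:5]=[C:1](Oc2ccccc2)[CH:2]=[CH:7]1`, and the one new bond to make is C4-C9, joining the ketene carbon C4 to the vinyl end C9. No bond breaks as drawn, but the chain between those two atoms has to reorganise. C4-C7, C2-C1 and C5-C9 each drop to a single bond, while C7-C2 and C1-C5 each rise to a double bond. Let us read the product off the drawing: C4 keeps its oxygen as a ring ketone, C9 ends up as a methylene, the phenoxy group stays on C1, and the ring has six members. As drawn, from left to right, this step is a six-electron ring closure of a dienylketene to a cyclohexa-2,4-dienone.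

We locate the saddle point and the minima on both sides at B3LYP-D3(BJ)/def2-SVP, and every other level we discuss today is a single point on those geometries. So we have two questions on the board. How high is the saddle point above the open chain, and how much do the numbers differ when we keep the geometries and change the level? Unless something else is named, an energy here is an electronic energy at B3LYP-D3(BJ)/def2-SVP in the gas phase, and a barrier is counted from the minimum at the reactant end of the path. On that footing, the calculation gives a barrier of 8.0 kcal/mol in electronic energy above the minimum at the reactant end of the path at B3LYP-D3(BJ)/def2-SVP in the gas phase. Closing the ring comes with a reaction energy of -29.2 kcal/mol in electronic energy between the minima at the two ends of the path at B3LYP-D3(BJ)/def2-SVP in the gas phase.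

Now we hold the geometries and begin the single points. Here we find a barrier of 10.7 kcal/mol in electronic energy above the minimum at the reactant end of the path at M06-2X/6-31G(d)//B3LYP-D3(BJ)/def2-SVP in the gas phase. The ring closure comes out with a reaction energy of -31.3 kcal/mol in electronic energy between the minima at the two ends of the path at M06-2X/6-31G(d)//B3LYP-D3(BJ)/def2-SVP in the gas phase. Set against B3LYP-D3(BJ)/def2-SVP, M06-2X/6-31G(d)//B3LYP-D3(BJ)/def2-SVP raises the barrier, counted from the minimum at the reactant end of the path, by 2.6 kcal/mol, both in electronic energy in the gas phase.

What do we see if we keep that functional and change the basis set? The saddle point now stands at a barrier of 11.6 kcal/mol in electronic energy above the minimum at the reactant end of the path at M06-2X/6-311+G(d,p)//B3LYP-D3(BJ)/def2-SVP in the gas phase. For the ring closure we write down a reaction energy of -29.0 kcal/mol in electronic energy between the minima at the two ends of the path at M06-2X/6-311+G(d,p)//B3LYP-D3(BJ)/def2-SVP in the gas phase. Set against B3LYP-D3(BJ)/def2-SVP, M06-2X/6-311+G(d,p)//B3LYP-D3(BJ)/def2-SVP raises the barrier, counted from the minimum at the reactant end of the path, by 3.6 kcal/mol, both in electronic energy in the gas phase.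

One more single point remains for us. The computed saddle point has a barrier of 10.9 kcal/mol in electronic energy above the minimum at the reactant end of the path at ωB97X-D/def2-SVP//B3LYP-D3(BJ)/def2-SVP in the gas phase. The ring closure carries a reaction energy of -32.3 kcal/mol in electronic energy between the minima at the two ends of the path at ωB97X-D/def2-SVP//B3LYP-D3(BJ)/def2-SVP in the gas phase. Set against B3LYP-D3(BJ)/def2-SVP, ωB97X-D/def2-SVP//B3LYP-D3(BJ)/def2-SVP raises the barrier, counted from the minimum at the reactant end of the path, by 2.9 kcal/mol, both in electronic energy in the gas phase.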